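`CCO[C:6](=[CH2:1])[CH2:7][Se@:5](C)=[O:2]>>CCO[C:6]([CH2:1][O:2][Se:5]C)=[CH2:7]`

`CC(C)(C)O[C:6](=[CH2:1])[CH2:7][Se@@:5](C)=[O:2]>>CC(C)(C)O[C:6]([CH2:1][O:2][Se:5]C)=[CH2:7]`

The pair shown is made of two reactions of a single class: each time, from left to right as drawn, a [2,3]-sigmatropic rearrangement of an allylic sulfoxide or selenoxide (the Mislow-Evans type).

One swap separates the two: the ethoxy member carries an ethoxy group on C6, the tert-butoxy member a tert-butoxy group there. The rest of this note is the same for both. Left-hand side: an allylic selenoxide. C6 is double-bonded to the terminal methylene C1 and single-bonded to the methylene C7; C7 is bonded to Se5, which holds a methyl group and a doubly bonded O2. Right-hand side: an isomer with C1 joined through O2 to Se5, and with C7 as the terminal methylene on C6. New on the right is C1-O2, which forms. Gone from the right is C7-Se5, which breaks. Bond orders as drawn change too: C1-C6 drops to a single bond, C6-C7 rises to a double bond, Se5-O2 drops to a single bond. Now the position of the swapped group. On both sides its oxygen is bonded to C6, itself an atom whose bonds change. C6 is also next to C1 and C7, the carbon ends of the bonds that form and break. The ethyl or tert-butyl part sits on that oxygen, one atom off C6.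

The four reaction energies are computed at B3LYP-D3(BJ)/def2-SVP for the gas phase; both reaction energies are defined alike: the difference between the reactant and the product, each at its lowest located minimum, with the left-hand side subtracted; reaction energies are ranked with their signs, the more negative being the lower, and not ranked at 1.0 kcal/mol or less apart; reactants and products keep the structures optimised at B3LYP-D3(BJ)/def2-SVP, where their harmonic frequencies are computed as well; the conditions behind a free energy are an ideal gas at 1 atm for each molecule, and 298.15 K.

In electronic energy the ethoxy member shows a reaction energy of -17.7 kcal/mol, the tert-butoxy member one of -16.8 kcal/mol: a difference of 0.9 kcal/mol, too close to call.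

In free energy the reaction energy of the ethoxy member is -17.8 kcal/mol and that of the tert-butoxy member -16.3 kcal/mol: the ethoxy member is lower in reaction energy by 1.5 kcal/mol.

Subtracting the ethoxy member's reaction energy from the tert-butoxy member's gives the energy of a formal exchange: the tert-butoxy member's reaction forwards, the ethoxy member's backwards.

Between electronic energy and free energy the shifts in reaction energy are -0.1 kcal/mol for the ethoxy member, +0.5 kcal/mol for the tert-butoxy member: the difference goes from +0.9 kcal/mol to +1.5 kcal/mol, a change of 0.6 kcal/mol.

Within the class (66 counted pairs from 59 reactions), a reaction energy shifts by 0.5 kcal/mol in the median, a difference by 0.5 kcal/mol (sizes only); eight in ten differences change by 0.9 kcal/mol at most; a lower member is named in electronic energy in 39 pairs; in free energy that member stays lower in 33, gives way in none, and the call is too close in 6; the pairs counted for the class include this pair.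

For one more pair from the class, estimate the difference in free energy by the one in electronic energy; eight times out of ten the two lie within 0.9 kcal/mol; in 33 of the 39 ranked pairs the lower member stays the same; single reaction energies are shifted no more than differences in this class: 0.5 kcal/mol against 0.5 kcal/mol in the median; the accuracy of the harmonic treatment is not what these counts test.

For this pair the rule is off by 0.6 kcal/mol, a miss within the 0.9 kcal/mol that covers eight pairs in ten; and a ranking is possible in free energy (the ethoxy member lower) but not in electronic energy.

How often such an estimate holds was counted on some computed cases of the class; for further cases it may hold less often.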